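`Br[C:3]#[N+:8][O-:2].CC(=O)[C:7](C)=[CH2:6]`

I start with the bonds. C3-C7 has to form. O2-C6 has to form. C7-C6 drops to a single bond. C3-N8 is drawn triple on the left and double on the right. O2 stays bonded to N8 on both sides as drawn. I write the step down in full: `Br[C:3]#[N+:8][O-:2].CC(=O)[C:7](C)=[CH2:6]>>CC(=O)[C@@:7]1(C)[C:3](Br)=[N:8][O:2][CH2:6]1`.

As drawn, from left to right, this step is a 1,3-dipolar cycloaddition of a nitrile oxide to an alkene.

Now I read the partners. In `[O-:2][N+:8]#[C:3]Br`, C3 carries the bromine and N8 stands between C3 and O2. N8 has the formal positive charge and O2 the formal negative charge. In `[CH2:6]=[C:7](C)C(C)=O`, C6 is a methylene end, double-bonded to C7. C7 carries a methyl group and an acetyl group. In `CC(=O)[C@:7]1(C)[CH2:6][O:2][N:8]=[C:3]1Br`, the new ring holds five atoms: C7, C3, N8, O2 and C6. The bromine stays on C3. C7 is bonded to C3, C6, the methyl group and the acetyl group. The formal charges are gone.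

I fix my terms before I go on. Here the level is B3LYP-D3(BJ)/def2-SVP in the gas phase, energies are told in electronic energy and a barrier is measured from the complex of the two partners, save where something else is named. By bond order is meant the Wiberg bond order in the IAO basis, by charge the IAO charge.

I take the path from the reactant end. I look at C3 and C7, and at O2 and C6. At 25% of the stretch of the path in which the bonds change, the electronic energy at B3LYP-D3(BJ)/def2-SVP in the gas phase is 10.2 kcal/mol above the complex of the two partners, with C3-C7 at 2.41 Å (bond order 0.17), O2-C6 at 2.31 Å (0.19).

Where does the transition state lie? The transition state is reached at 32% of the stretch of the path in which the bonds change.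

How high is it? The calculation gives a barrier that comes to 10.6 kcal/mol in electronic energy above the complex of the two partners at B3LYP-D3(BJ)/def2-SVP in the gas phase. Beside that stands a barrier that comes to 14.1 kcal/mol in electronic energy above the complex of the two partners at ωB97M-V/def2-TZVP//B3LYP-D3(BJ)/def2-SVP in the gas phase.

The optimised transition state has the reacting atoms in a ring of five atoms. It is s-cis: the non-reacting carbonyl group on C7 has its oxygen on the same side of its bond to C7 as the double bond C7-C6.

How far have the two forming bonds come there? The two forming bonds have made 25% of their change in bond order at the transition state, on average: by that measure (under 40% early, over 60% late) it is early; where it lies on the way, in per cent of the stretch, is another measure.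

Which of the two has come further? At the transition state, O2-C6 and C3-C7 are about equally far along.

And do C3-C7 and O2-C6 change together or one after the other? Along the path O2-C6 and C3-C7 change together. The path has a single stage.

Now I look at C3 and C7, and at O2 and C6, once more. At 76% of the stretch of the path in which the bonds change, the electronic energy at B3LYP-D3(BJ)/def2-SVP in the gas phase is 11.0 kcal/mol below the complex of the two partners, with C3-C7 at 1.85 Å (bond order 0.74), O2-C6 at 1.81 Å (0.72). The path goes on beyond the point at 76% of that stretch: the energy there is still 30.6 kcal/mol above the minimum at the product end of the path. I end with a -41.6 kcal/mol reaction energy in electronic energy between the minima at the two ends of the path at B3LYP-D3(BJ)/def2-SVP in the gas phase. B3LYP-D3(BJ)/def2-SVP puts this step's reaction energy too high: on the same geometries ωB97M-V/def2-TZVP gives -50.3 kcal/mol.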